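How high is the barrier for pushing the benzene ring through the plane of the triazole ring in this molecule? Here is the drawing: `[C@@H:4](c1c(Cl)cccc1)(N)[c:3]1[c:8]([cH:7]cc(Cl)c1)-[n:11]1[c:1]([CH2:2]N(C)C)nn[c:6]1[CH3:5]`. The triazole ring and the benzene ring meet at the single bond N11-C8, and that bond is the axis for everything below. What happens here is the passage of two joined aromatic rings through a common plane. I am following that passage from minimum to minimum, with the same bonds at both ends. Behind the energies and structures stands OrbMol v2, which is a neural network potential.

Now for what sits beside the axis. Around N11-C8, C3 bears a branched alkyl carbon, C7 bears a hydrogen, C6 bears a methyl group and C1 bears a methylene carbon Reading further out, the methylene carbon on C1 carries a dimethylamino group and H2, while the methyl group on C6 carries H5. C4 holds an amino group, H4 and a phenyl ring with a chlorine next to its point of attachment. C7 carries H7, and another chlorine sits on the benzene ring opposite C8. Going through the plane brings C6 past C7 and C1 past C3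

The drawing leaves a few things open. How far does the twist run? Which edge has the tighter contact at the crossing? Does N11-C8 stretch, and does the angle at N11 open up? Does the branched group on C3 stay put while the rings pass?

Taking those in turn: the twist of one ring against the other moves from about 85° through 3° at the saddle point to about 65°. The dihedral angle C6-N11-C8-C3 is -175° at the saddle. Where C6 passes C7, H5···H7 closes to 1.86 Å at the saddle point. On the edge where C1 faces C3, the closest contact at the transition state is H2···H4 at 1.95 Å. N11-C8 is 1.43 Å in the first minimum, 1.46 Å in the transition structure and 1.43 Å in the second minimum. In the first minimum the angle C1-N11-C8 is 128°, at the saddle point 134°, in the second minimum 131°. C3-C4 turns as well on the way.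

Now the energies, which were my actual question. Barriers start from the starting minimum, as gas-phase electronic energy. The path tops out at a saddle point 28.6 kcal/mol above the start. A single initial conformer lies behind the barrier. The step ends 2.6 kcal/mol above its start. The same saddle leaves a barrier of 26.0 kcal/mol for the way back. The potential mimics ωB97M-V in def2-TZVPD. The plane can also be crossed by the opposite pairing of edges, and I am noting that route for later. The passage with C6 facing C3 was not computed.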